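The problem as it is set: take the step `C[CH:2]1[N:6](N)[C:5]1=O>>C/[C:2](=[N:6]\N)[CH:5]=O`, in which a three-membered ring opens to a chain. How high is the barrier, and how long are C2-H2, C5-N6 and C5-H2 at the transition state? For the convention, the level is B3LYP-D3/TZVP in the gas phase and the energies are given in electronic energy, unless something else is named; a barrier is counted from the reactant as the data set optimised it on its own. Bond orders and charges are ours, at B3LYP-D3(BJ)/def2-SVP on the geometries of the RGD1 data set; the energies are that set's own, at B3LYP-D3/TZVP; the set assigned the saddle point to this reaction with a trained classifier, and it reports no path followed from it at a DFT level. The data set lists this step in the opposite direction: the side told here as the reactant is the one that it lists as the product, and the barrier told here is counted from the data set's own energies of the saddle point and of that side.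

The solution begins with the drawn structures. The reactant `C[CH:2]1[C:5](=O)[N:6]1N` has a ring of three atoms, C2, C5 and N6. C2 carries a methyl group and the hydrogen H2. C5 is the carbonyl carbon. N6 carries an amino group. In the product `C/[C:2]([CH:5]=O)=[N:6]\N` there is no ring. C2 and C5 are bonded as they were, the former H2 sits on C5 as the hydrogen of an aldehyde, and C2 is doubly bonded to N6.

Setting the two pictures side by side gives the list of changes. C2-H2 breaks. C5-N6 breaks. C5-H2 forms. C2-N6 rises to a double bond. The atoms involved are C2, H2, C5 and N6, and at the saddle point they form a ring of four atoms. The hydrogen changes hands between two neighbouring carbons, and the ring bond opposite to it is given up.

What would one say about the cost from the structures alone? The forecaster reasoned that a hydrogen shift between adjacent carbons in a neutral closed-shell molecule is intrinsically costly, because the hydrogen would have to sit in a bridging arrangement with no cationic centre to support it. It reasoned that the carbonyl carbon should welcome the hydrogen, and that the amino group on the nitrogen should help the developing carbon-nitrogen double bond. The forecaster thought that the product would be much the more stable side, and that some of this gain should be felt at the transition state. It expected a barrier somewhat below that of a bare shift of this kind.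

For the climb the calculation gives a barrier in electronic energy at B3LYP-D3/TZVP in the gas phase (above the reactant as the data set optimised it on its own) that comes to 54.4 kcal/mol. On that height: the blind forecast of 46.0 kcal/mol for the barrier in electronic energy at B3LYP-D3/TZVP in the gas phase (above the reactant as the data set optimised it on its own) came out 8.4 kcal/mol too low. For the balance between the two sides the calculation gives a reaction energy in electronic energy at B3LYP-D3/TZVP in the gas phase (between the molecules of the two sides, each as the data set optimised it on its own) that comes to -30.9 kcal/mol. The way back has a reverse barrier in electronic energy at B3LYP-D3/TZVP in the gas phase (above the product as the data set optimised it on its own) that comes to 85.3 kcal/mol.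

Next comes the place of the hydrogen. The forecaster pictured H2 roughly between the two carbons, and it expected the hydrogen to be slightly closer to the carbon that gives it up. The geometry found by the calculation has 1.35 Å for C2-H2 and 2.22 Å for C5-N6 and 1.53 Å for C5-H2 at the transition state. On the breaking bond to hydrogen: the forecast of 1.35 Å for C2-H2 came out exactly right, which counts as a hit. On the forming one: the forecast of 1.45 Å for C5-H2 came out 0.08 Å too short, which counts as a hit.

How far has each bond changed in this one picture? For the words used here, by bond order is meant the Wiberg bond order in the IAO basis, by charge the IAO charge, at B3LYP-D3(BJ)/def2-SVP on the data set's geometries. On the hydrogen's two bonds: C2-H2 has made 52% of its change in bond order at the transition state, and C5-H2 has made 33% of its change in bond order. On the ring bond: C5-N6 has made 79% of its change in bond order. Comparing the two breaking bonds, at the transition state, C2-H2 is less advanced than C5-N6. The bond that turns into the double bond shows a C2-N6 bond order of 1.27 at the transition state. Over the whole set, the three forming and breaking bonds have made 55% of their change in bond order on average, and this is a central transition state.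

Answer: a barrier of 54.4 kcal/mol in electronic energy at B3LYP-D3/TZVP in the gas phase (above the reactant as the data set optimised it on its own); C2-H2 at 1.35 Å and C5-N6 at 2.22 Å and C5-H2 at 1.53 Å at the transition state.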